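Which end of this alkyne does the nitrone carbon bond to, and how high is the barrier each way?

Let us start with what is drawn, before any energy comes in. The nitrone is `C/[N+:8]([O-:6])=[CH:7]/c1ccccc1Cl`. Its nitrogen N8 carries a formal plus charge and a methyl group, and O6, bonded to N8, carries the formal minus charge. C7 is double-bonded to N8. It bears one hydrogen and a phenyl ring with a chlorine on the ring carbon next to the point of attachment. The other partner is `FC(F)[C:2]#[CH:1]`, with a triple bond between C1 and C2. C1 bears a hydrogen, and C2 bears the difluoromethyl group.

The nitrone reacts through its two ends, C7 and O6, and the alkyne through C1 and C2. Each product is a ring of five atoms: O6, N8, C7, C1 and C2. There are two ways of pairing these ends, and they give the two paths.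

On the substituted carbon at carbon path, C7-C2 forms and O6-C1 forms, as drawn here: `C/[N+:8]([O-:6])=[CH:7]/c1ccccc1Cl.FC(F)[C:2]#[CH:1]>>C[N:8]1[O:6][CH:1]=[C:2](C(F)F)[C@@H:7]1c1ccccc1Cl`. On the substituted carbon at oxygen path, C7-C1 forms and O6-C2 forms, as drawn here: `C/[N+:8]([O-:6])=[CH:7]/c1ccccc1Cl.FC(F)[C:2]#[CH:1]>>C[N:8]1[O:6][C:2](C(F)F)=[CH:1][C@H:7]1c1ccccc1Cl`. On either path C7-N8 drops to a single bond, and a double bond between C1 and C2 remains in the ring. The two products differ in where the difluoromethyl group ends up: beside C7 on the first path, beside O6 on the second.

Now, what would someone reason from these drawings alone? Here is what a forecaster did with them, seeing none of the numbers. The forecaster reasoned that C7 meeting C2 would put two branched groups side by side, at a cost in repulsion. It reasoned that the small O6 would be better able to approach C2. The forecaster argued that C7 would prefer the terminal C1. The forecaster thought that the difluoromethyl group would be only weakly electron-withdrawing, and it argued that the group could not overturn that preference. The forecaster expected that the substituted carbon at oxygen path would have the lower barrier.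

Unless something else is named, barriers are counted from the separated molecules and given in electronic energy, in the gas phase, at ωB97M-V/def2-TZVP//B3LYP-D3(BJ)/def2-SVP. The blind forecast that the substituted carbon at oxygen path would have the lower barrier does not hold: the barrier in electronic energy above the separated molecules at ωB97M-V/def2-TZVP//B3LYP-D3(BJ)/def2-SVP in the gas phase on the substituted carbon at oxygen path, 10.3 kcal/mol, and that on the substituted carbon at carbon path, 10.3 kcal/mol, are about the same.

Put as a single gap, the barrier in electronic energy above the separated molecules at ωB97M-V/def2-TZVP//B3LYP-D3(BJ)/def2-SVP in the gas phase of the substituted carbon at carbon path and that of the substituted carbon at oxygen path lie 0.0 kcal/mol apart, which counts as about the same. The substituted carbon at oxygen path and the substituted carbon at carbon path lie too close to name a winner.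

So what do the two transition states look like? At each one the reacting atoms form a ring of five atoms, and we can ask how far each new bond has come. By bond order is meant the Wiberg bond order in the IAO basis, by charge the IAO charge, at B3LYP-D3(BJ)/def2-SVP. The transition state is early in both paths.

Take the two new bonds of each path in turn. Here, C7-C2 has covered 30% of the way to its product bond order at the transition state of the substituted carbon at carbon path, and O6-C1 has covered 34% of the way to its product bond order. O6-C1 and C7-C2 are about equally far along at the transition state of the substituted carbon at carbon path. Now the other pairing of the same atoms: C7-C1 has covered 35% of the way to its product bond order at the transition state of the substituted carbon at oxygen path, and O6-C2 has covered 31% of the way to its product bond order.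

Next we can go through the charges atom by atom, beginning with the nitrone carbon. The charge on C7 at the transition state of the substituted carbon at oxygen path, -0.03 e, and that at the transition state of the substituted carbon at carbon path, -0.03 e, are about the same. The nitrone oxygen comes next, with -0.42 e on O6 at the transition state of the substituted carbon at oxygen path and -0.40 e on O6 at the transition state of the substituted carbon at carbon path. Then look at the two alkyne carbons on each path in turn. One path shows -0.23 e on C1 at the transition state of the substituted carbon at oxygen path and -0.02 e on C2. The other shows -0.14 e on C2 at the transition state of the substituted carbon at carbon path and -0.11 e on C1.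

That leaves the step as a whole, from the starting molecules to the two rings. Here, the reaction energy in electronic energy between the separate, relaxed molecules of the two sides at ωB97M-V/def2-TZVP//B3LYP-D3(BJ)/def2-SVP in the gas phase on the substituted carbon at oxygen path, -51.7 kcal/mol, and that on the substituted carbon at carbon path, -52.1 kcal/mol, are about the same. Finally, the barrier in electronic energy above the separated molecules at B3LYP-D3(BJ)/def2-SVP in the gas phase on the substituted carbon at oxygen path, 6.5 kcal/mol, and that on the substituted carbon at carbon path, 5.8 kcal/mol, are about the same.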